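`FC(F)(F)[C:2]#[N+:6][S-:7].C[N:5]=[CH2:3]`

Two bonds have to be made here, C2-N5 and S7-C3, and the reaction as drawn for one member of the series is `FC(F)(F)[C:2]#[N+:6][S-:7].C[N:5]=[CH2:3]>>C[N:5]1[C:2](C(F)(F)F)=[N:6][S:7][CH2:3]1`. C2 is the end of a chain of three atoms, C2, N6 and S7, with a formal plus on N6 and a formal minus on S7. The other molecule, `[CH2:3]=[N:5]C`, brings N5 and C3, joined by a double bond, and it carries a methyl group on N5. On the way N5-C3 drops to a single bond. C2-N6 is drawn triple on the left and double on the right. No bond is drawn as breaking outright. What comes out is `C[N:5]1[CH2:3][S:7][N:6]=[C:2]1C(F)(F)F`, a five-membered ring. Its ring runs from N5 to C2, on to N6 and S7, then to C3 and back to N5.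

What differs from one member to the next? One group does, the group on C2. The four chains are `FC(F)(F)[C:2]#[N+:6][S-:7]`, `C[C:2]#[N+:6][S-:7]`, `[CH:2]#[N+:6][S-:7]` and `FC(F)[C:2]#[N+:6][S-:7]`, named in that order trifluoromethyl, methyl, hydrogen and difluoromethyl. The other molecule stays the same throughout. The varied group stands directly on C2, one of the atoms that takes a new bond. Counted along the chain, it sits two bonds from N6 and three bonds from S7. N5 and C3 belong to the molecule that never changes.

Can the members be sorted by what is drawn? The ring, the atoms that receive the new bonds and the place of the group are shared by all four, and the group itself is all that sorts them. Two members carry fluorine on the carbon attached to C2: the trifluoromethyl group has three fluorines there, the difluoromethyl group two and a hydrogen. The methyl group has three hydrogens on that carbon. The hydrogen member has no such carbon at all, and C2 bears a hydrogen of its own.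

How high is the barrier in each member? Numbers need a footing: what follows is electronic energy at ωB97M-V/def2-TZVP on geometries from B3LYP-D3(BJ)/def2-SVP in the gas phase, with each barrier counted from the separated molecules, wherever nothing else is named. In the calculation, the barrier in electronic energy above the separated molecules at ωB97M-V/def2-TZVP//B3LYP-D3(BJ)/def2-SVP in the gas phase for the trifluoromethyl member, -0.9 kcal/mol, is lower than that for the methyl member, 3.4 kcal/mol. The other two members stand apart as well: the barrier in electronic energy above the separated molecules at ωB97M-V/def2-TZVP//B3LYP-D3(BJ)/def2-SVP in the gas phase for the hydrogen member, 4.0 kcal/mol, is higher than that for the difluoromethyl member, 0.1 kcal/mol. Across all four, the computed barriers span a range of 4.9 kcal/mol between the lowest and the highest value of the barrier in electronic energy above the separated molecules at ωB97M-V/def2-TZVP//B3LYP-D3(BJ)/def2-SVP in the gas phase in the series.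

Where on the path does the transition state stand, and how far has each new bond come there? A word on the measures comes before any answer. The bond orders are of Wiberg's kind, in the IAO basis and the charges are IAO charges, at B3LYP-D3(BJ)/def2-SVP. Along the path, the transition state is early in all four members.

Each member then has its own pair of figures for the two new bonds. Bond by bond, C2-N5 stands at 21% of its change in bond order at the transition state of the trifluoromethyl member, and S7-C3 stands at 12% of its change in bond order. Turning to the methyl group on C2, C2-N5 stands at 24% of its change in bond order at the transition state of the methyl member, and S7-C3 stands at 22% of its change in bond order. That pair has a verdict of its own: C2-N5 and S7-C3 are about equally far along at the transition state of the methyl member. With a hydrogen on C2, C2-N5 stands at 26% of its change in bond order at the transition state of the hydrogen member, and S7-C3 stands at 18% of its change in bond order. With two fluorines and a hydrogen on the carbon attached to C2, C2-N5 stands at 26% of its change in bond order at the transition state of the difluoromethyl member, and S7-C3 stands at 17% of its change in bond order.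

What charge do the atoms of the new bonds carry at the transition state? Here the four members are the contrast, and C2 is the atom to begin with, the one that bears the varied group. Set side by side, in rising order of the charge on C2 at the transition state: the hydrogen member, -0.01 e; the trifluoromethyl member, 0.07 e; the difluoromethyl member, 0.10 e; the methyl member, 0.18 e.

Does the charge on C2 go along with the barrier?

Among the four members, in two of the four pairs that differ in both, the lower barrier in electronic energy above the separated molecules at ωB97M-V/def2-TZVP//B3LYP-D3(BJ)/def2-SVP in the gas phase goes with the more negative charge on C2 at the transition state, in the other two with the more positive: the two do not go one way together.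

What charge does N5 carry, the atom at the other end of that new bond? Set out the same way, in rising order of the charge on N5 at the transition state: the methyl member, -0.25 e; the difluoromethyl member, -0.22 e, and the hydrogen member, -0.22 e, about the same; the trifluoromethyl member, -0.19 e.

Does the charge on N5 go along with the barrier?

Among the four members, in every pair that differs in both, the lower barrier in electronic energy above the separated molecules at ωB97M-V/def2-TZVP//B3LYP-D3(BJ)/def2-SVP in the gas phase goes with the less negative charge on N5 at the transition state; in one further pair the barrier differs though that charge does not.

The other new bond joins S7 to C3, and S7 is the atom that carries the formal minus in the drawn chain. The calculation has S7 with a charge of -0.07 e at the transition state of the trifluoromethyl member and S7 with a charge of -0.11 e at the transition state of the methyl member. Beside these stand S7 with a charge of -0.09 e at the transition state of the hydrogen member and S7 with a charge of -0.07 e at the transition state of the difluoromethyl member.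

One quantity remains, and it belongs to the two ends of the path: the separate molecules on the left and the five-membered ring on the right. How much energy lies between them in each member? In rising order of the reaction energy in electronic energy between the separate, relaxed molecules of the two sides at ωB97M-V/def2-TZVP//B3LYP-D3(BJ)/def2-SVP in the gas phase: the trifluoromethyl member, -58.4 kcal/mol, and the difluoromethyl member, -58.0 kcal/mol, about the same; the hydrogen member, -51.5 kcal/mol; the methyl member, -48.3 kcal/mol.

Does the reaction energy go along with the barrier here?

Among the four members, in every pair that differs in both, the lower barrier in electronic energy above the separated molecules at ωB97M-V/def2-TZVP//B3LYP-D3(BJ)/def2-SVP in the gas phase goes with the lower reaction energy between the separate, relaxed molecules of the two sides.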